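Question: in the step `C[CH:2]=[C:8]=O.C1CO[CH:6]=[CH:7]C1>>C[C@@H:2]1[C:8](=O)[C@H:7]2CCCO[C@@H:6]12`, which bonds change between the labelled atoms, and how high is the barrier?

In the ketene `C[CH:2]=[C:8]=O`, C2 carries a methyl group and one hydrogen and is joined by a double bond to C8, the carbon that also carries the doubly bonded oxygen. The alkene `C1CO[CH:6]=[CH:7]C1` is a six-membered ring of five carbons and one oxygen, with one double bond, C7-C6. C6 carries the ring oxygen and one hydrogen. C7 carries one hydrogen and a ring methylene group. Three methylene groups in a row link C7 to the ring oxygen, and none of them is a reacting atom.

The step drawn here, read from left to right, is a [2+2] cycloaddition of a ketene with an alkene to a cyclobutanone.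

C2-C6 forms between the carbon with the methyl group and the carbon with the ring oxygen. C8-C7 forms between the carbon with the doubly bonded oxygen and the carbon with the ring methylene group. C2-C8 drops to a single bond, and C7-C6 drops to a single bond. No bond breaks, and every atom of both reactants is found in the product.

The product `C[C@@H:2]1[C:8](=O)[C@H:7]2CCCO[C@@H:6]12` holds a new four-membered ring of the carbons C2, C8, C7 and C6, and this ring shares the C7-C6 bond with the six-membered ring. C8 is now a ring carbonyl carbon that keeps its doubly bonded oxygen. C2 now bears the methyl group, one hydrogen and two ring carbons. C6 bears the ring oxygen, one hydrogen and two carbons of the new ring. C7 bears one hydrogen, the ring methylene group and two carbons of the new ring. C2, C6 and C7 are each drawn with a defined configuration.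

In this class two molecules meet at the saddle point; level, geometries and harmonic frequencies: B3LYP-D3(BJ)/def2-SVP; ideal gases, 298.15 K, 1 atm each; barriers count from the separated molecules. A Gibbs free energy of activation adds to the electronic barrier the changes in zero-point energy, thermal enthalpy and, times minus the temperature, entropy. This reaction's barrier: 15.5 kcal/mol in electronic energy, 29.3 kcal/mol in free energy; the correction is +13.8 kcal/mol. Two molecules become one unit at the saddle point, so free motion turns into vibration: the entropy term alone comes to +12.9 kcal/mol. Over 86 counted reactions of the class: a median of +14.1 kcal/mol, +12.9 kcal/mol to +14.9 kcal/mol for four in five; here it lies inside that range. What to try on a further reaction of the class: add 14.1 kcal/mol, allow a margin of 1.2 kcal/mol; at least four cases in five stayed inside that. Here: 29.6 kcal/mol by the sum, 29.3 kcal/mol by the calculation: 0.3 kcal/mol apart, inside the margin.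

How often such an estimate holds was counted on some computed cases of the class; for further cases it may hold less often.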